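`C[C:2](/[N:4]=[C:6](/N)[CH2:3]C)=[CH2:9]`

Bonds to make and break, that is where I start. C3-C9 forms. C3-C6 breaks. Those are the two changes in connectivity, and everything else is bookkeeping around them.

I write the reactant out: `C[C:2](/[N:4]=[C:6](/N)[CH2:3]C)=[CH2:9]`. C3 is the methylene carbon of the ethyl group, and it hangs on C6. C6 also carries the amino group and is double-bonded to N4. N4 is tied to C2, and C2 holds a methyl group and the terminal methylene C9. I commit to that reading.

Now I move the ethyl group. It leaves C6 and lands on C9. In the drawing, C2-C9 drops to a single bond. Then C2-N4 rises to a double bond, N4-C6 drops to a single bond, and the bond from C6 to the amino nitrogen rises to a double bond. The product is `C/[C:2](=[N:4]/[C-:6]=[NH2+])[CH2:9][CH2:3]C`. C6 is left with a formal negative charge, and the nitrogen of the former amino group carries the positive one. The ethyl group plus C9 now reads as a propyl chain on C2. Good, the atoms balance.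

The saddle point and the minima on both sides of it were optimised at one level only, B3LYP-D3(BJ)/def2-SVP. Every other level is a single point on those structures. Before any energy I fix my convention: the level is B3LYP-D3(BJ)/def2-SVP in the gas phase and the energies are given in electronic energy, unless something else is named; a barrier is counted from the minimum at the reactant end of the path.

What do I want to know? How high is the barrier for this carbon shift? How far does that number differ when I change the level? What does the dispersion term do on its own?

I take the dispersion term to begin with. The comparison says that at B3LYP-D3(BJ)/def2-SVP, in electronic energy, the D3(BJ) dispersion term moves the barrier, counted from the minimum at the reactant end of the path, by 0.7 kcal/mol, which counts as about the same.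

Next, the other level by name. Here going from B3LYP-D3(BJ)/def2-SVP to ωB97M-V/def2-TZVP//B3LYP-D3(BJ)/def2-SVP, in electronic energy in the gas phase, raises the barrier, counted from the minimum at the reactant end of the path, by 5.2 kcal/mol.

Now the barriers themselves, in that order of levels. For the geometry's own level the calculation finds a barrier of 78.7 kcal/mol in electronic energy above the minimum at the reactant end of the path at B3LYP-D3(BJ)/def2-SVP in the gas phase. With the dispersion term left out I get a barrier of 79.5 kcal/mol in electronic energy above the minimum at the reactant end of the path at B3LYP/def2-SVP//B3LYP-D3(BJ)/def2-SVP in the gas phase. The third entry is a barrier of 83.9 kcal/mol in electronic energy above the minimum at the reactant end of the path at ωB97M-V/def2-TZVP//B3LYP-D3(BJ)/def2-SVP in the gas phase.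

Where does the product minimum stand against the reactant minimum? Same order again. The optimised minima show a 22.9 kcal/mol reaction energy in electronic energy between the minima at the two ends of the path at B3LYP-D3(BJ)/def2-SVP in the gas phase. The single points then yield a 22.1 kcal/mol reaction energy in electronic energy between the minima at the two ends of the path at B3LYP/def2-SVP//B3LYP-D3(BJ)/def2-SVP in the gas phase. For the remaining level I note a 26.5 kcal/mol reaction energy in electronic energy between the minima at the two ends of the path at ωB97M-V/def2-TZVP//B3LYP-D3(BJ)/def2-SVP in the gas phase.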